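`Fc1cccc(/[CH:5]=[CH:1]/[CH2:2][B:9]2OCCO2)c1`

In the reactant, B9 is a member of a five-membered ring, closed by two oxygen atoms and a two-carbon bridge, and its remaining bond goes to the methylene carbon C2. Next to C2 stands C1, which carries one hydrogen atom and is double-bonded to C5; this double bond is drawn E. C5 carries one hydrogen atom and a phenyl ring with a fluorine atom in the meta position. C2 and C5 are the two ends of a three-carbon chain with C1 at its centre, and boron sits on the C2 end.

The reaction as drawn is `Fc1cccc(/[CH:5]=[CH:1]/[CH2:2][B:9]2OCCO2)c1>>Fc1cccc([C@H:5]([CH:1]=[CH2:2])[B:9]2OCCO2)c1`. As drawn, from left to right, this step is a 1,3-borotropic shift of an allylboron compound.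

The drawing shows which bonds are involved. B9-C5 forms and B9-C2 breaks. C1-C5 drops to a single bond, and C2-C1 rises to a double bond. In the product, C5 bears boron, the aryl ring, the vinyl group and a hydrogen atom, and it is drawn as a stereocentre with one defined configuration. C2 has become the terminal methylene carbon of the vinyl group. The five-membered ring around B9 is drawn alike on both sides.

For the energies discussed below, barriers are counted from the minimum at the reactant end of the path; unless something else is named they are given in electronic energy, in the gas phase, at B3LYP-D3(BJ)/def2-SVP. For the bonds at boron, bond orders are Wiberg bond orders in the IAO basis. The path runs in one stage.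

Where along the path does the transition state lie? The transition state comes at 51% of the stretch of the path in which the bonds change. Judged by how far the bond changes have come, the transition state is central.

How high must the system climb to reach that transition state? The calculation finds a barrier in electronic energy above the minimum at the reactant end of the path at B3LYP-D3(BJ)/def2-SVP in the gas phase that comes to 41.9 kcal/mol. Beside it stands a barrier in electronic energy above the minimum at the reactant end of the path at ωB97M-V/def2-TZVP//B3LYP-D3(BJ)/def2-SVP in the gas phase that comes to 40.3 kcal/mol.

What do the two bonds at B9 look like at the top of the climb? 50% into the stretch of the path in which the bonds change, the electronic energy at B3LYP-D3(BJ)/def2-SVP in the gas phase stands at 41.9 kcal/mol above the minimum at the reactant end of the path; B9-C5 is 1.85 Å long (bond order 0.48), B9-C2 is 1.91 Å long (0.45).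

What remains of the link between B9 and C2 at the close of the stretch in which the bonds change? 100% into that stretch the energy stands at 21.0 kcal/mol; B9-C5 is 1.57 Å long (bond order 0.88), B9-C2 is 2.58 Å long (0.07).

At 100% of that stretch the path is not yet at its end: the energy there lies 15.0 kcal/mol above the minimum at the product end of the path. The step as a whole carries a reaction energy of 6.0 kcal/mol in electronic energy between the minima at the two ends of the path at B3LYP-D3(BJ)/def2-SVP in the gas phase.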